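`CC(C)[C:8]1=[C:4](C)[CH2:5]N(C)[CH2:1]1>>CC(C)[c:8]1[c:4](C)[cH:5]n(C)[cH:1]1.[H][H]`

`CN1[CH2:1][C:8](c2cccnc2)=[C:4](C)[CH2:5]1>>Cn1[cH:1][c:8](-c2cccnc2)[c:4](C)[cH:5]1.[H][H]`

One class holds both reactions shown: taken from left to right as drawn, either one is a loss of dihydrogen from a five-membered ring (a 1,4-elimination across the ring).

The isopropyl member and the 3-pyridyl member share one ring on the left-hand side: a nitrogen carrying a methyl group is bonded to the two methylene carbons C1 and C5, C1 is joined to C8, C5 is joined to C4, and a double bond links C8 to C4, which bears a methyl group. Each left-hand side is this one molecule with its group on C8. Each right-hand side is two molecules: dihydrogen, and a pyrrole ring with one hydrogen on C1 and one on C5. In both members the right-hand side has the new bond H1-H5, while H1-C1 and C5-H5 are lost. Within the ring, C1-C8 and C4-C5 gain double-bond character, and C8-C4 drops to a single bond. The one group changed is the substituent on C8: an isopropyl group in the isopropyl member, a 3-pyridyl group in the 3-pyridyl member. On each side it stands directly on C8, an atom whose ring bonds change, next to C1, the carbon bearing H1 on the left. C4 lies between C8 and C5, the carbon bearing H5 on the left.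

The same structures, those optimised in the gas phase, are used in both media; either member's reaction energy is a difference between the separate, relaxed molecules of the two sides: right-hand side less left-hand side; the level B3LYP-D3(BJ)/def2-SVP and electronic energy are common to the four reaction energies; lower means more negative or less positive, and a lower member is named only where the two differ by more than 1.0 kcal/mol. Taken in the gas phase, the reaction energy is 6.8 kcal/mol in the isopropyl member's case and 5.7 kcal/mol in the 3-pyridyl member's: the 3-pyridyl member is lower in reaction energy by 1.1 kcal/mol. The reaction energies in a conductor-like polarizable continuum model of acetonitrile are 5.3 kcal/mol (the isopropyl member) and 3.9 kcal/mol (the 3-pyridyl member); the 3-pyridyl member's reaction energy is the lower of the two, by 1.4 kcal/mol. The difference, the 3-pyridyl member's reaction energy less the isopropyl member's, is what a formal exchange would cost or give: the 3-pyridyl member's reaction forwards together with the isopropyl member's backwards. On going from the gas phase to the conductor-like model of acetonitrile the reaction energy of the isopropyl member shifts by -1.5 kcal/mol, the one of the 3-pyridyl member by -1.8 kcal/mol; with its sign, the difference is -1.1 kcal/mol before and -1.4 kcal/mol after the change, 0.3 kcal/mol apart. For 213 pairs from 178 reactions of the class, the median shift of a reaction energy is 1.1 kcal/mol in size, the median change of a difference 0.1 kcal/mol; eight in ten differences change by 0.3 kcal/mol or less; a lower member can be named in the gas phase in 88 pairs: in the conductor-like model of acetonitrile the same member is lower in 82, the other in none, and the call is too close in 6; this pair is part of that count. For a pair of the class that was not counted, estimate the difference in the conductor-like model of acetonitrile by the one in the gas phase; eight times out of ten the two lie within 0.3 kcal/mol; in 82 of the 88 ranked pairs the lower member stays the same; for a single reaction energy the median shift is 1.1 kcal/mol, two times the difference's 0.1 kcal/mol or more; agreement between the two settings is counted; the accuracy of the continuum model is a separate matter. Carried over unchanged, this pair's difference would be off by 0.3 kcal/mol, within the 0.3 kcal/mol allowed; the ranking is the same both times: the 3-pyridyl member lies lower in the gas phase and in the conductor-like model of acetonitrile.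

How often such an estimate holds was counted on some computed cases of the class; for further cases it may hold less often.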